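The bonds to watch in `c1(=O)n(cc(C)c([nH]1)=O)[C@@H]1C[C@H]([N+]#[C-])[C@H:9](O1)CO.c1ccc2c(c1)C(=O)[N:4](C2=O)[O:8]>>O1[C@@H](C[C@H]([N+]#[C-])[C:9]1CO)n1c([nH]c(=O)c(C)c1)=O.c1ccc2C([N:4](C(=O)c2c1)[OH:8])=O` are C9-H9 and H9-O8. C9-H9 breaks and H9-O8 forms, so H9 changes hands between the two molecules.

The reaction is a hydrogen atom transfer to the phthalimide N-oxyl radical.

Now for what stands around those atoms. The substrate carries a five-membered ring with one oxygen in it. C9 is a member of that ring and is bonded to the ring oxygen, to a hydroxymethyl group and to the ring carbon that holds the isocyano group. The carbon on the far side of the ring oxygen holds the thymine base. On the other partner, O8 is bonded to N4, and N4 is flanked by two carbonyl groups. In the product, C9 has three bonds and an unpaired electron, and O8 holds the former H9 as a hydroxyl group.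

From the drawings alone, a few things stay open. How stretched is C9-H9 in the transition structure, and how close is H9 to O8 there? What happens to the length of N4-O8, drawn as a single bond on both sides? How much does the step cost, and does it give any of that back?

Take the geometry to begin with. The transition state has 1.21 Å for H9-O8 and 1.34 Å for C9-H9. For a yardstick, the calculation returns C9-H9 measuring 1.10 Å at the reactant end and H9-O8 at 0.98 Å at the end of the path. The neighbouring bond gets a look as well, with an N4-O8 distance of 1.25 Å in the path's first minimum, N4-O8 at 1.33 Å at the transition state and N4-O8 at 1.36 Å at the product end of the path.

Next comes the energy, the figure a synthetic chemist asks for. For the energies, numbers mean gas-phase electronic energy, counted from the partners' complex.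

The source of structures and energies is the neural network potential OrbMol v2. The potential was fitted to ωB97M-V with def2-TZVPD. A small network taught on like steps at the potential's target DFT level adjusted the electronic energies and left the geometries unchanged.

How high is the climb for handing H9 over to O8? The calculation gives a 22.3 kcal/mol barrier. And where does the step finish? The two products come out at a reaction energy of 13.1 kcal/mol, between the two end minima, the products staying together as one complex. The barrier is counted from a single arrangement and conformer of the partners, and a lower one is not ruled out. The electronic energies include no zero-point energy, while a hydrogen moves in this step.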